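We begin with the forecaster's first thought on seeing the structures. Here they are on the board: `COC(=O)[CH:8]=[N+:2]=[N-:7].CN(C)C(=O)[C:3]#[CH:1]>>COC(=O)[C@@H:8]1[N:2]=[N:7][CH:1]=[C:3]1C(=O)N(C)C`. The step drawn here, read from left to right, is a 1,3-dipolar cycloaddition of a diazo compound to an alkyne. Partner A is `COC(=O)[CH:8]=[N+:2]=[N-:7]`, which bears N2, N7 and C8, and partner B is `[CH:1]#[C:3]C(=O)N(C)C`, which bears C1 and C3.

The forecaster thought of both partners as electron-poor. Before we follow that thought, let us read the drawing slowly. C8 carries the methyl ester and its hydrogen, and it is bonded to N2, which in turn is bonded to the terminal nitrogen N7. In the other molecule C3 carries the dimethylamide group, and C1 is the terminal alkyne carbon with its hydrogen. Across the arrow, C8-C3 forms and N7-C1 forms, so a ring of five atoms closes. We can walk round it on the board: C8, N2, N7, C1, C3, and back to C8. C8-N2 drops to a single bond, and C3-C1 drops to a double bond. The ester and the dimethylamide group end up on neighbouring ring atoms.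

The forecaster reasoned that the free energy barrier would carry the cost of bringing two molecules together. It thought the two carbonyl groups should do little to lower that barrier because both partners looked electron-poor. The forecaster judged that the two carbonyl groups meeting at C8-C3 would make that bond the more demanding one. It expected C8-C3 to be the longer of the two forming bonds at the transition state. N7-C1 should be the shorter, with the terminal carbon C1 open to attack. The forecaster pictured an early transition state.

Now let us write the calculation beside the drawing, starting at the saddle point. The calculation finds a single imaginary frequency of 478i cm-1, and the path runs in one stage. We look at what that mode does to the new bonds: C8-C3 makes up 55% of the stretching of the two forming bonds in the imaginary mode, and N7-C1 makes up 45% of the stretching of the two forming bonds in the imaginary mode.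

Next, the distances. The optimised structure has C8-C3 at 2.27 Å at the transition state. The forecast of 2.45 Å for C8-C3 came out 0.18 Å too long. The second new bond stands at N7-C1 at 2.13 Å. The forecast of 2.25 Å for N7-C1 came out 0.12 Å too long, which counts as a hit. For scale, we write down C8-C3 at 1.50 Å at the product end of the path and N7-C1 at 1.42 Å.

Distances are one measure, and electrons are another. By bond order is meant the Wiberg bond order in the IAO basis, by charge the IAO charge, at B3LYP-D3(BJ)/def2-SVP. The saddle point carries a C8-C3 bond order of 0.30 at the transition state and an N7-C1 bond order of 0.35. Inside the two starting skeletons we find a C8-N2 bond order of 1.27, a C3-C1 bond order of 2.46 and an N2-N7 bond order of 2.27. How far have the new bonds come? C8-C3 has covered 29% of the way to its product bond order, and N7-C1 has covered 31% of the way to its product bond order. On average the two forming bonds stand at 30% of their change in bond order, with a synchronicity of 0.97 at the transition state. The blind forecast that the transition state would be early holds: the saddle point is early.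

That leaves the energies. The setting, unless another is named: free energy (harmonic, 1 M), ωB97M-V/def2-TZVP//B3LYP-D3(BJ)/def2-SVP, the gas phase, with a barrier measured from the separated molecules. Between the two ends of the path stands a -34.7 kcal/mol reaction energy in free energy (harmonic, 1 M) between the separate, relaxed molecules of the two sides at ωB97M-V/def2-TZVP//B3LYP-D3(BJ)/def2-SVP in the gas phase. To see what the climb is made of, we pull the two partners apart at the saddle point. The electronic distortion energy of partner B at B3LYP-D3(BJ)/def2-SVP in the gas phase, 10.3 kcal/mol, is smaller than that of partner A, 22.5 kcal/mol. The 22.5 kcal/mol of electronic energy to distort partner A, the 10.3 kcal/mol of electronic energy to distort partner B and the electronic interaction energy of -21.7 kcal/mol between them add up to the barrier of 11.1 kcal/mol in electronic energy above the separated molecules at B3LYP-D3(BJ)/def2-SVP in the gas phase. For the climb in free energy, the calculation gives a barrier of 28.3 kcal/mol in free energy (harmonic, 1 M) above the separated molecules at ωB97M-V/def2-TZVP//B3LYP-D3(BJ)/def2-SVP in the gas phase. The blind forecast of 23.0 kcal/mol for the barrier in free energy (harmonic, 1 M) above the separated molecules at ωB97M-V/def2-TZVP//B3LYP-D3(BJ)/def2-SVP in the gas phase came out 5.3 kcal/mol too low.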